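Which groups sit on the reacting atoms of `N#Cc1ccc([C:2]2=[C:8](Cl)[CH2:4][C:3](=[O:9])[CH2:7]2)cc1>>N#Cc1ccc([C:2]([C:8](Cl)=[CH2:4])=[CH2:7])cc1.[C-:3]#[O+:9]`? C2 carries a benzene ring that bears a cyano group para to C2, and its neighbour C8 carries a chlorine atom. C4 and C7 are methylene groups. C3 is a carbonyl carbon, doubly bonded to O9, and it carries no other substituent.

How are these atoms linked? The ring of the reactant has five atoms: going round from C2, they are C8, C4, C3 and C7, and C7 closes back onto C2. The ring double bond is C2-C8. One methylene group stands on each side of C3, so C3 is separated from that double bond on both sides.

What separates from what? The product side holds two molecules. One is carbon monoxide, made of C3 and O9 alone. The other is an open chain with the atoms C4, C8, C2 and C7 in a row. So C3 has lost both of its ring neighbours: C4-C3 breaks and C7-C3 breaks in the same step.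

What becomes of the four carbons left behind? C4-C8 rises to a double bond and C2-C7 rises to a double bond, while C8-C2 drops to a single bond. The chain is a diene with C4 and C7 as its methylene ends. C8 still bears the chlorine atom and C2 still bears the benzene ring, and the cyano group stands on that ring as before.

Does any new connection appear between atoms drawn apart in the reactant? None does: the ring opens by losing two bonds, and every other change is one of bond order. How high is the barrier to this loss of carbon monoxide?

No structure was relaxed in a solvent: each number there rests on single points at the gas-phase geometries and is set against the gas phase; energies are electronic, at B3LYP-D3(BJ)/def2-SVP, the barrier counted from the minimum at the reactant end of the path; 0.5 kcal/mol or less counts as about the same.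

The calculation gives this step a barrier of 56.9 kcal/mol in the gas phase.

With the conductor-like model, acetonitrile raises the barrier by 2.2 kcal/mol; toluene raises it by 1.2 kcal/mol.

With SMD, acetonitrile raises the barrier by 4.3 kcal/mol; toluene raises it by 3.4 kcal/mol.

Between the conductor-like model and SMD the barrier differs most for toluene: by 2.2 kcal/mol, SMD's being the higher.

The charges are IAO charges.

The labelled atoms are the ring atoms C2, C8, C4, C3 and C7 and the carbonyl oxygen O9; at them C4-C3 and C7-C3 break, C4-C8 and C2-C7 rise to double bonds, C8-C2 drops to a single bond, and C3-O9 is drawn double on the left of the arrow and triple on the right.

The labelled atoms bear 0.42 e less charge, whatever its sign, at the transition state than at the reactant end of the path.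

Of every 100 steps computed alike whose labelled atoms bear over 0.10 e less charge, signs aside, at the transition state, acetonitrile in the conductor-like model lowers the barrier in 31, leaves it about the same in 35 and raises it in 34: this step is one of the 34 with the higher barrier; in SMD acetonitrile raises this step's barrier.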